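Which groups sit on or next to the reacting atoms? The step is drawn as `C[CH:5]=[O:7].C/[N:3]=[CH:8]\N>>C[N:3]1[C@@H:5](C)[O:7][C@H:8]1N`. In acetaldehyde, `C[CH:5]=[O:7]`, the carbonyl carbon C5 bears a methyl group and a hydrogen, and O7 is joined to C5 alone. In the amidine `C/[N:3]=[CH:8]\N`, N3 bears a methyl group, and C8 bears a hydrogen and an amino group. That amino nitrogen is a second nitrogen on C8, beside the doubly bonded N3.

Which kinds of bond change? The bonds that change in this step: a carbon-nitrogen bond forms, a carbon-oxygen bond forms, a carbon-nitrogen double bond becomes a single bond and a carbon-oxygen double bond becomes a single bond; the members of its class, steps that start from two molecules, drawn from a public data set and recomputed here, share this pattern. For the class it counts which bonds change and which of them share an atom, nothing else in the molecules; no member has more than 9 non-hydrogen atoms.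

Between which atoms do these changes fall? N3-C5 forms between the doubly bonded nitrogen of the amidine and the carbonyl carbon of acetaldehyde. C8-O7 forms between the amidine carbon and the carbonyl oxygen. C5-O7 drops to a single bond, and C8-N3 drops to a single bond. At the saddle point the reacting atoms form a ring of four atoms.

What is new in the product? The product `C[C@H:5]1[O:7][C@@H:8](N)[N:3]1C` is a four-membered ring with its oxygen and nitrogen opposite each other. N3 now bears three single bonds, O7 bears two ring carbons, and C5 and C8 each bear one ring oxygen and one ring nitrogen. Both C5 and C8 are stereocentres as drawn.

On geometries from B3LYP-D3(BJ)/def2-SVP throughout: electronic energies in the gas phase, with barriers from the separated molecules. Between M06-2X/def2-TZVP and ωB97M-V/def2-TZVP this step's barrier moves by -1.0 kcal/mol: from 26.5 kcal/mol to 25.5 kcal/mol. Of its class 88 steps are computed alike: for them that move has a median of -1.5 kcal/mol, and eight of ten lie between -2.3 kcal/mol and -0.9 kcal/mol: this step lies inside that span. For a next step of this class computed alike: add the class's median to the barrier at M06-2X/def2-TZVP and allow for 0.8 kcal/mol: in eight of ten or more of these steps the sum lay that near the barrier at ωB97M-V/def2-TZVP. On this step itself the barrier at M06-2X/def2-TZVP lies 1.0 kcal/mol from the one at ωB97M-V/def2-TZVP; the median added brings it to 25.0 kcal/mol, 0.5 kcal/mol away: within the allowance. This step is one of the 88 steps counted.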